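What the forecaster could see: the structures, the bonds that change, the level, the medium and the question asked. What it could not see: any number of the calculation. These notes go through its reasoning first, then through what came out, item by item.

The reaction as drawn: `COC(=O)[N-:7][N+:9](C)=[CH2:8].C/[CH:3]=[CH:4]/C>>COC(=O)[N:7]1[N:9](C)[CH2:8][C@@H:3](C)[C@@H:4]1C`.

As drawn, from left to right, this step is a 1,3-dipolar cycloaddition of an azomethine imine to an alkene.

Partner A is `[CH2:8]=[N+:9](C)[N-:7]C(=O)OC`, which bears N7, C8 and N9, and partner B is `C/[CH:3]=[CH:4]/C`, which bears C3 and C4.

Reading the drawing of partner A: C8 is a methylene end joined by a double bond to N9, and N9 bears a formal plus charge and a methyl group. N7 sits on the other side of N9, bears the formal minus charge, and carries the methyl ester group. Reading partner B: the alkene is drawn trans, and C3 and C4 each carry one methyl group. Two bonds form, C8-C3 and N7-C4. C8-N9 drops to a single bond, and C3-C4 drops to a single bond as well. The product is a five-membered ring.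

Now the forecaster's line of thought. The forecaster reasoned that the ester group would draw electron density off the anionic nitrogen. It concluded that N7 should be the less ready end of the dipole. It also reasoned that the alkene, being symmetric, would leave any difference between the two new bonds to the dipole. The forecaster judged that C8-C3 should be the shorter forming bond at the transition state and that N7-C4 should be the longer one. It put a distance on each from what it thought typical of forming bonds in cycloadditions of this class.

For the barrier, the forecaster reasoned that the two methyl groups on the reacting carbons would raise it. It expected the alkene to offer no electronic push or pull to pair with the dipole. It also thought the ester would make this dipole less reactive than an unstabilized azomethine imine. From these points the forecaster inferred a single barrier height above the separated reactants, with zero-point energy included.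

For the look of the transition state, the forecaster pictured both forming bonds as clearly engaged yet still beyond their final lengths. It expected a strongly exothermic reaction as well. It concluded that the transition state should lie roughly midway, and it called that central.

Now the calculation, one item at a time, energies to begin with. Unless something else is named, barriers are counted from the separated molecules and given in electronic energy with zero-point energy, in the gas phase, at ωB97M-V/def2-TZVP//B3LYP-D3(BJ)/def2-SVP.

How high is the climb? The calculation gives an 8.7 kcal/mol barrier at ωB97M-V/def2-TZVP//B3LYP-D3(BJ)/def2-SVP in the gas phase, in electronic energy with zero-point energy, above the separated molecules. The blind forecast of 18.0 kcal/mol for the barrier in electronic energy with zero-point energy above the separated molecules at ωB97M-V/def2-TZVP//B3LYP-D3(BJ)/def2-SVP in the gas phase was 9.3 kcal/mol too high.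

The whole reaction comes to a -47.3 kcal/mol reaction energy at ωB97M-V/def2-TZVP//B3LYP-D3(BJ)/def2-SVP in the gas phase, in electronic energy with zero-point energy, between the separate, relaxed molecules of the two sides.

Next, the geometry of the saddle point, which has a single imaginary frequency of 332i cm-1. The path runs in one stage.

The optimised structure has C8-C3 measuring 2.22 Å at the transition state. The forecast of 2.15 Å for C8-C3 was 0.07 Å too short, which counts as a hit.

On the nitrogen side of the new ring, the same structure has N7-C4 measuring 2.31 Å. The forecast of 2.40 Å for N7-C4 was 0.09 Å too long, which counts as a hit.

For comparison, the finished ring has C8-C3 measuring 1.54 Å at the product end of the path and N7-C4 measuring 1.48 Å.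

What does the motion over the saddle look like? Of the stretching of the two forming bonds in the imaginary mode, C8-C3 makes up 77%.

On to the frontier orbitals. Partner A brings the HOMO of partner A at -6.0 eV at B3LYP-D3(BJ)/def2-SVP and the LUMO of partner A at -1.6 eV at B3LYP-D3(BJ)/def2-SVP. Partner B brings the HOMO of partner B at -6.6 eV at B3LYP-D3(BJ)/def2-SVP and the LUMO of partner B at 0.7 eV at B3LYP-D3(BJ)/def2-SVP. The gap from the HOMO of partner A to the LUMO of partner B at B3LYP-D3(BJ)/def2-SVP, 6.7 eV, is larger than the gap from the HOMO of partner B to the LUMO of partner A at B3LYP-D3(BJ)/def2-SVP, 5.0 eV.

One convention for the rest of these notes: by bond order is meant the Wiberg bond order in the IAO basis, by charge the IAO charge, at B3LYP-D3(BJ)/def2-SVP.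

How much charge has moved between the partners? Partner B has given up 0.05 e of charge at the transition state, and partner A has taken up 0.05 e of charge at the transition state.

Last question: how far along is the structure at the saddle point? The two drawn double bonds stand at a C8-N9 bond order of 1.40 at the transition state and a C3-C4 bond order of 1.55. The bond order of N7-C4 at the transition state, 0.25, is smaller than that of C8-C3, 0.35. C8-C3 has covered 35% of the way to its product bond order at the transition state, and N7-C4 has covered 26% of the way to its product bond order. The two forming bonds have made 30% of their change in bond order on average. The blind forecast that the transition state would be central does not hold: the transition state is early.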